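Look at the molecule with me, `c1ccc(O[C:1]([CH2:7][CH2:9][CH:8]=[CH2:2])=[CH2:3])cc1`, and start with what sits on the reacting atoms. C1 carries the phenoxy group through its oxygen, and it is joined to two carbons: the terminal methylene C3 and the chain methylene C7. Beyond C7 comes C9, then C8, then the terminal methylene C2. What has to happen? C2-C3 forms and C9-C7 breaks. C7-C1 rises to a double bond, and C1-C3 drops to a single bond. C8-C9 rises to a double bond, and C2-C8 drops to a single bond. The reacting atoms make a ring of six atoms at the transition state, in the chair shape. Now compare the two ends, `C=CCCC(=C)Oc1ccccc1` and `C=CCCC(=C)Oc1ccccc1`: the same compound, with the carbons exchanged.

What would you say without a computer? The forecaster reasoned that a rearrangement giving back the same compound should leave the energy unchanged. It thought that any difference could come only from a different lowest conformer being found on the two sides. For the barrier, the forecaster reasoned from the unsubstituted diene, where a carbon-carbon single bond would have to be partly broken inside the cyclic six-electron array. The oxygen substituent on C1 was expected to feed electron density into the allyl-like fragment, so the forecaster expected a barrier somewhat below that of the bare hydrocarbon.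

Before any number, fix the convention: barriers are counted from the reactant at its lowest located minimum; unless something else is named they are given in electronic energy, in the gas phase, at ωB97M-V/def2-TZVP//B3LYP-D3(BJ)/def2-SVP. How high is the saddle point on that footing? The calculation finds a barrier in electronic energy above the reactant at its lowest located minimum at ωB97M-V/def2-TZVP//B3LYP-D3(BJ)/def2-SVP in the gas phase that comes to 39.1 kcal/mol. On the height of the climb, the blind forecast of 29.0 kcal/mol for the barrier in electronic energy above the reactant at its lowest located minimum at ωB97M-V/def2-TZVP//B3LYP-D3(BJ)/def2-SVP in the gas phase came out 10.1 kcal/mol too low. The blind forecast of 0.0 kcal/mol for the reaction energy in electronic energy between the separate, relaxed molecules of the two sides at ωB97M-V/def2-TZVP//B3LYP-D3(BJ)/def2-SVP in the gas phase came out exactly right, which counts as a hit.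

Is that the only number you can quote for this saddle point? Go through the kinds of energy one at a time. With the vibrational ground level included, going from electronic energy to electronic energy with zero-point energy at B3LYP-D3(BJ)/def2-SVP in the gas phase lowers the barrier, counted from the reactant at its lowest located minimum, by 1.1 kcal/mol. And the enthalpy? Going from electronic energy to enthalpy at B3LYP-D3(BJ)/def2-SVP in the gas phase lowers the barrier, counted from the reactant at its lowest located minimum, by 1.6 kcal/mol. The free energy of activation is the difference in free energy between the transition state and the reactant, thermal and entropic terms included. For this step, going from electronic energy to free energy (harmonic, 1 atm) at B3LYP-D3(BJ)/def2-SVP in the gas phase moves the barrier, counted from the reactant at its lowest located minimum, by 0.0 kcal/mol, which counts as about the same. Treat the soft vibrations in the other way and you obtain a barrier in free energy (low modes after Grimme, 1 atm) above the reactant at its lowest located minimum at ωB97M-V/def2-TZVP//B3LYP-D3(BJ)/def2-SVP in the gas phase that comes to 38.7 kcal/mol. And the standard state? There the computed value is a barrier in free energy (low modes after Grimme, 1 M) above the reactant at its lowest located minimum at ωB97M-V/def2-TZVP//B3LYP-D3(BJ)/def2-SVP in the gas phase that comes to 38.7 kcal/mol.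

One question is left: from where do you count? Follow the path back from the saddle point to the minimum where it ends, and you have a barrier in electronic energy above the minimum at the reactant end of the path at ωB97M-V/def2-TZVP//B3LYP-D3(BJ)/def2-SVP in the gas phase that comes to 37.4 kcal/mol.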